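`CC(=O)N(C)[C:3]1=[C:9](C)[CH2:6][S@:5](=O)[O:1][CH2:8]1>>CC(=O)N(C)[C:3]([C:9](C)=[CH2:6])=[CH2:8].O=[S:5]=[O:1]`

`COC(=O)[C:3]1=[C:9](C)[CH2:6][S@@:5](=O)[O:1][CH2:8]1>>COC(=O)[C:3]([C:9](C)=[CH2:6])=[CH2:8].O=[S:5]=[O:1]`

Taken from left to right as drawn, each of the two reactions is a retro-hetero-Diels-Alder loss of sulfur dioxide from a sultine to a diene.

The acetyl(methyl)amino member and the methoxycarbonyl member share the same core: a six-membered ring of C3, C9, C6, S5, O1 and C8, with a methyl group on C9 and a second oxygen on S5, outside the ring. On the left-hand side of each reaction stands that one ring compound. On the right-hand side stand two separate molecules: an open-chain diene with its four chain carbons in the row C8, C3, C9, C6, and sulfur dioxide, which holds S5, O1 and the second oxygen. Two bonds break, C6-S5 and C8-O1. C6-C9 rises to a double bond, and C3-C8 rises to a double bond. C9-C3 drops to a single bond. O1-S5 rises to a double bond. The one group that changes sits on C3, itself an atom whose bonds change. The acetyl(methyl)amino member carries it through nitrogen, the methoxycarbonyl member through a carbonyl carbon. On the left, C3 is a ring atom of the sultine; on the right, it is an inner carbon of the diene, and the group is on it on both sides.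

The level B3LYP-D3(BJ)/def2-SVP and electronic energy are common to the four reaction energies; in the solvent model no structure is relaxed again: reactants and products stand as optimised in the gas phase; one definition serves both members: right-hand side less left-hand side, taken between the separate, relaxed molecules of the two sides; a difference of 1.0 kcal/mol or less is too close to call; above that, the lower reaction energy is the more negative or less positive one.

For the reaction energy in the gas phase the calculation returns 18.1 kcal/mol for the acetyl(methyl)amino member and 16.9 kcal/mol for the methoxycarbonyl member, so that the methoxycarbonyl member lies 1.2 kcal/mol lower.

The reaction energies in a conductor-like polarizable continuum model of toluene are 18.3 kcal/mol (the acetyl(methyl)amino member) and 17.5 kcal/mol (the methoxycarbonyl member); neither is named as the lower, since 0.8 kcal/mol is too close to call.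

Subtracting the acetyl(methyl)amino member's reaction energy from the methoxycarbonyl member's gives the energy of a formal exchange: the methoxycarbonyl member's reaction forwards, the acetyl(methyl)amino member's backwards.

From the gas phase to the conductor-like model of toluene, +0.2 kcal/mol is the shift of the acetyl(methyl)amino member's reaction energy and +0.6 kcal/mol that of the methoxycarbonyl member's: the difference goes from -1.2 kcal/mol to -0.8 kcal/mol, a change of 0.4 kcal/mol.

The count for this class covers 306 pairs built from 266 reactions: one reaction energy shifts by 0.4 kcal/mol and a pair's difference by 0.2 kcal/mol (median sizes); in eight pairs out of ten the difference changes by 0.4 kcal/mol at most; for the 159 pairs that can be ranked in the gas phase, the ranking in the conductor-like model of toluene is the same in 148, reversed in none and too close to call in 11; the pairs counted for the class include this pair.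

On a further pair from this class, no correction is applied: the difference in the gas phase is taken over in the conductor-like model of toluene, and eight times out of ten that misses by 0.4 kcal/mol or less; the ranking is kept in 148 of 159 ranked pairs; for a single reaction energy the median shift is 0.4 kcal/mol: at least twice a difference's 0.2 kcal/mol; what is measured is the change of medium, not the error of the continuum model.

This pair's own difference changes by 0.4 kcal/mol between the two settings, within the rule's 0.4 kcal/mol; and a ranking is possible in the gas phase (the methoxycarbonyl member lower) but not in the conductor-like model of toluene.

How often such an estimate holds was counted on some computed cases of the class; for further cases it may hold less often.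

The def2-SVP basis is too small for the bonds of oxidised sulfur. With the geometries unchanged, a better level, ωB97M-V/def2-TZVP, gives gas-phase reaction energies of +10.8 kcal/mol for the acetyl(methyl)amino member and +9.9 kcal/mol for the methoxycarbonyl member.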